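`C[Se@:5](=[O:4])[CH2:8][CH2:7]CC#N`

Which bonds have to be made and broken, from H7-O4 to C8-Se5? You read them off the reaction as drawn: `C[Se@:5](=[O:4])[CH2:8][CH2:7]CC#N>>C[Se:5][OH:4].N#CC[CH:7]=[CH2:8]`. As drawn, from left to right, this step is a selenoxide syn elimination.

What is the reactant? It is one open chain, with no ring anywhere in the drawing. The selenium Se5 carries three groups as drawn: a methyl group, the oxygen O4 on a double bond, and the carbon C8 of the chain. The selenium also has a stereo mark, and it is the one stereocentre in the molecule. Now walk along the chain from Se5. C8 is a methylene carbon joined to C7. C7 bears the hydrogen H7, a second hydrogen and a further methylene carbon, and that carbon carries the cyano group at the end of the chain.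

What sits at the reacting atoms, beyond the atoms that change? At Se5 you have the methyl group, at C7 the cyanomethyl group and one hydrogen, and at C8 two hydrogens.

Which bonds change, then? One bond forms: H7-O4. Two bonds break: H7-C7 and C8-Se5. C7-C8 rises to a double bond, and Se5-O4 drops to a single bond. The methyl group and the cyano group take part in none of these changes.

How many molecules come out? Two. One product is `C[Se:5][OH:4]`, where Se5 bears the methyl group and a new hydroxyl group made of O4 and the former H7. The other is `[CH2:8]=[CH:7]CC#N`, where C8 is a methylene end and C7 bears one hydrogen and the cyanomethyl group.

Gas phase, electronic energies, barriers from the reactant at its lowest located minimum; the geometries come from B3LYP-D3(BJ)/def2-SVP. From M06-2X/def2-TZVP to ωB97M-V/def2-TZVP this step's barrier goes from 26.5 kcal/mol to 27.2 kcal/mol: by +0.7 kcal/mol. Of its class 64 steps are computed alike: for them that move has a median of +0.8 kcal/mol, and eight of ten lie between +0.4 kcal/mol and +1.1 kcal/mol: this step lies inside that span. Add the class's median to a barrier at M06-2X/def2-TZVP: in eight of ten or more of these steps the sum lay within 0.4 kcal/mol of the barrier at ωB97M-V/def2-TZVP; on a next step of the class allow for as much. For this step too the sum came within the allowance: 27.3 kcal/mol, 0.1 kcal/mol from its barrier at ωB97M-V/def2-TZVP; taken as it is, the barrier at M06-2X/def2-TZVP misses that at ωB97M-V/def2-TZVP by 0.7 kcal/mol; this step is itself among the 64 steps counted.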